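Notes to self on this rearrangement, starting from the drawing. The reactant is `c1coc([C@@H:5]([CH2:1][CH:7]=[CH2:9])[CH:2]=[CH2:8])c1`. C5 is the carbon with everything on it: the furan ring, attached next to the ring oxygen, the vinyl group made of C2 and C8, and the allyl group that runs from C1 through C7 out to C9. C5 is also the only stereocentre. So there are two terminal alkenes, and the chain C8, C2, C5, C1, C7, C9 links them through the single bond C1-C5.

The product is `c1coc(/[CH:5]=[CH:2]/[CH2:8][CH2:9][CH:7]=[CH2:1])c1`. Here C5 still carries the furan, but it is now an alkene carbon, and the stereocentre is gone. The changes can be read straight off the two drawings. C9-C8 forms between the two alkene ends. C1-C5 breaks. C5-C2 rises to a double bond, drawn trans and sitting directly next to the furan. C7-C1 rises to a double bond and becomes the new terminal alkene. C2-C8 drops to a single bond, and C9-C7 drops to a single bond too. At the saddle point the reacting atoms form a ring of six atoms, and the calculation has it as a boat.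

Questions to carry along the path. Where in the stretch of bond change does the transition state lie? Do C1-C5 and C9-C8 change together or one after the other? How high is the barrier?

Conventions before any number: the bond orders are of Wiberg's kind, in the IAO basis. And for the energies, what follows is electronic energy at B3LYP-D3(BJ)/def2-SVP in the gas phase wherever nothing else is named, with each barrier counted from the minimum at the reactant end of the path.

Start at the reactant end of the stretch and look at two things: the distance between the alkene ends C9 and C8, and the bond from C5 to the allyl methylene C1. In the calculation, 2% into the stretch of the path in which the bonds change, the electronic energy at B3LYP-D3(BJ)/def2-SVP in the gas phase stands at 15.7 kcal/mol above the minimum at the reactant end of the path; C9-C8 is 2.78 Å long (bond order 0.02), C1-C5 is 1.70 Å long (0.87).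

Next thing to find is the top. According to the computed path, the transition state lies at 49% of the stretch of the path in which the bonds change. The climb comes out as a barrier of 32.9 kcal/mol in electronic energy above the minimum at the reactant end of the path at B3LYP-D3(BJ)/def2-SVP in the gas phase. A single point on the same geometry returns a barrier of 42.5 kcal/mol in electronic energy above the minimum at the reactant end of the path at ωB97M-V/def2-TZVP//B3LYP-D3(BJ)/def2-SVP in the gas phase.

Now go past the top to the product side and look at the same two atom pairs again, asking which of them now reads as a bond and which as a gap. There, 77% into the stretch of the path in which the bonds change, the electronic energy at B3LYP-D3(BJ)/def2-SVP in the gas phase stands at 23.6 kcal/mol above the minimum at the reactant end of the path; C9-C8 is 2.00 Å long (bond order 0.71), C1-C5 is 2.56 Å long (0.09).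

That leaves the question of sequence for the bond that breaks and the bond that forms. How many stages does the path have? The computed profile settles this: the path runs in one stage. Within it, along the path C1-C5 changes before C9-C8.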